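`CC(=O)[C@@:1](C)([CH3:4])[S@@:6](C)=[O:9]`

Which bonds have to be made and broken between H4, C4, C1, S6 and O9? Read them off the step as drawn: `CC(=O)[C@@:1](C)([CH3:4])[S@@:6](C)=[O:9]>>CC(=O)[C:1](C)=[CH2:4].C[S:6][OH:9]`. As drawn, from left to right, this step is a sulfoxide syn elimination. On the product side H4-O9 forms, while H4-C4 breaks and C1-S6 breaks. Where does H4 end up? It passes from C4 to O9. C4-C1 rises to a double bond. What is the starting molecule? It is a ketone, `CC(=O)C(C)(C)[S@@](C)=O`, whose C1 carries the acetyl group, two methyl groups and the sulfinyl sulfur S6; C4 is the carbon of one of those methyl groups. S6 bears a methyl group of its own and O9, drawn with a double bond to it. And the products? One is the enone `[CH2:4]=[C:1](C)C(C)=O`, with C4 as its methylene end. The other is methanesulfenic acid `C[S:6][OH:9]`, in which a single bond joins S6 to O9 and O9 bears the former H4.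

By reaction energy is meant the difference between the separate, relaxed molecules of the two sides; the energies are electronic, in the gas phase; the geometries come from B3LYP-D3(BJ)/def2-SVP and stay the same at both levels. From B3LYP-D3(BJ)/def2-SVP to ωB97M-V/def2-TZVP this step's reaction energy goes from 13.6 kcal/mol to 17.9 kcal/mol; that is a shift of +4.3 kcal/mol. Among the 87 steps counted for this class, the shift has its median at +6.2 kcal/mol; +4.6 kcal/mol to +7.3 kcal/mol holds eight of ten; among those counted, this step lies under that span. With a further step of this class in hand, the class's rule gives its reaction energy at ωB97M-V/def2-TZVP as the one at B3LYP-D3(BJ)/def2-SVP plus 6.2 kcal/mol, usually to within 1.6 kcal/mol, as far as that span reaches from the median; it is the shift's spread that the margin measures: how near either level comes to the true value is another matter. Worked on this step, 13.6 kcal/mol plus 6.2 kcal/mol makes 19.8 kcal/mol; the calculation at ωB97M-V/def2-TZVP has 17.9 kcal/mol, a gap of 1.9 kcal/mol, outside the margin.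

How often such an estimate holds was counted on some computed cases of the class; for further cases it may hold less often.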